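Faced with `C[Si](C)(C)[C:2]1=[CH:9][C@@H:8]2[O:1][C:5](=O)[C@H:7]1[CH:3]=[C:4]2C(F)F>>C[Si](C)(C)[c:2]1[cH:9][cH:8][c:4](C(F)F)[cH:3][cH:7]1.O=[C:5]=[O:1]`, the forecaster thought straight away of the products, a benzene ring and carbon dioxide.

The step drawn here, read from left to right, is a retro-Diels-Alder loss of carbon dioxide from the bicyclic adduct of a 2-pyrone and an alkyne.

The drawing is easy to read. C7 is bonded to C2, C3 and the bridge carbon C5, while C8 is bonded to C9, C4 and the bridge oxygen O1. C5 also carries a carbonyl oxygen. The double bonds of the reactant are C2-C9 and C3-C4. The trimethylsilyl group stands on C2 and the difluoromethyl group stands on C4. The bonds that break are C7-C5 and C8-O1, and they are the two links that tie the bridge to the ring of carbons. The bridge atoms C5 and O1 leave in carbon dioxide.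

The forecaster reasoned that products like these meant an enormous driving force. With that much to gain, the transition state should come early along the path. The forecaster also reasoned that the new ring would already be taking shape at the transition state, and that this would help hold the barrier down.

The substituents were expected to decide how the two breaking bonds shared the work. The forecaster thought the trimethylsilyl group on C2 would steady positive character at C7 while C7-C5 stretched. The difluoromethyl group on C4 was thought to discourage positive character at the neighbouring C8. The forecaster concluded that the carbon-carbon bond should be the more advanced of the two, and that C7-C5 should be the longer of the two at the transition state.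

Turning to the calculation, what follows is electronic energy at ωB97M-V/def2-TZVP on geometries from B3LYP-D3(BJ)/def2-SVP in the gas phase wherever nothing else is named, with each barrier counted from the minimum at the reactant end of the path. For the change from the bicycle to the two products, the calculation gives a -44.3 kcal/mol reaction energy in electronic energy between the minima at the two ends of the path at ωB97M-V/def2-TZVP//B3LYP-D3(BJ)/def2-SVP in the gas phase.

How high is the climb to the transition state? On the geometries optimised at B3LYP-D3(BJ)/def2-SVP, the saddle point's and those of the minima on both sides, the barrier in electronic energy above the minimum at the reactant end of the path in the gas phase comes to 14.6 kcal/mol at B3LYP-D3(BJ)/def2-SVP, 13.9 kcal/mol at B3LYP-D3(BJ)/6-31G(d), 18.4 kcal/mol at ωB97X-D/6-311+G(d,p), 18.8 kcal/mol at ωB97X-D/def2-TZVP and 19.9 kcal/mol at ωB97M-V/def2-TZVP. The blind forecast of 28.0 kcal/mol for the barrier in electronic energy above the minimum at the reactant end of the path at ωB97M-V/def2-TZVP//B3LYP-D3(BJ)/def2-SVP in the gas phase lies 8.1 kcal/mol over the calculated value.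

Now the bridge itself. The reactant has a C7-C5 distance of 1.55 Å at the reactant end of the path and a C8-O1 distance of 1.46 Å. On the carbon side of the bridge, the optimised transition state has a C7-C5 distance of 1.73 Å at the transition state. The forecast of 2.25 Å for C7-C5 is 0.52 Å longer than the calculated value. On the oxygen side, the same structure has a C8-O1 distance of 1.93 Å. The forecast of 2.05 Å for C8-O1 is 0.12 Å longer than the calculated value and counts as a hit.

Lengths are one measure, and bonding is another. Bond orders are Wiberg bond orders in the IAO basis and charges are IAO charges, at B3LYP-D3(BJ)/def2-SVP. The two bridge links show a bond order of 0.66 for C7-C5 at the transition state and a bond order of 0.44 for C8-O1, and the bridge itself has a bond order of 1.40 for O1-C5. Around C7 the ring shows a bond order of 1.08 for C7-C2 and a bond order of 1.11 for C7-C3. Around C8 it shows a bond order of 1.17 for C9-C8 and a bond order of 1.15 for C8-C4. The two bonds drawn double in the reactant stand at a bond order of 1.69 for C2-C9 and a bond order of 1.66 for C3-C4.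

The bridge oxygen enters as O1 with a charge of -0.34 e at the reactant end of the path and then stands as O1 with a charge of -0.40 e at the transition state. The bridge carbon enters as C5 with a charge of 0.52 e at the reactant end of the path and then stands as C5 with a charge of 0.53 e at the transition state.

The motion across the top of the climb involves both links. The transition state has a single imaginary frequency of 552i cm-1, and of the stretching of the two breaking bonds in the imaginary mode, C7-C5 makes up 44%.

How far along is each link at this point? C7-C5 stands at 27% of its change in bond order at the transition state, and C8-O1 stands at 50% of its change in bond order. At the transition state, C7-C5 is less advanced than C8-O1. The forecast that C7-C5 would be the more advanced and the longer of the two does not hold. Along the path C7-C5 lags behind C8-O1, and the structure has a synchronicity of 0.71 at the transition state. The path runs in one stage. The two breaking bonds have made 39% of their change in bond order on average at the transition state, and the blind forecast that the transition state would be early holds: the saddle point is early.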